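`C[C:9](=[C:4](O)O)/[CH:7]=[CH:1]\N`

Four carbon atoms, C4, C9, C7 and C1, make up the ring of reacting atoms at the saddle point. The step itself is `C[C:9](=[C:4](O)O)/[CH:7]=[CH:1]\N>>C[C:9]1=[CH:7][C@H:1](N)[C:4]1(O)O`.

What do the drawn structures say about these atoms? In the open chain `C[C:9](=[C:4](O)O)/[CH:7]=[CH:1]\N`, C4 bears two hydroxyl groups and is doubly bonded to C9, which carries the methyl group. C9 is singly bonded to C7, and C7 is doubly bonded to C1, the carbon that holds the amino group. The two ends of this chain of four carbons are C4 and C1.

Which bonds change? The bond C4-C1 forms and joins the two ends. C4-C9 drops to a single bond. C9-C7 rises to a double bond. C7-C1 drops to a single bond. The product `C[C:9]1=[CH:7][C@H:1](N)[C:4]1(O)O` is a cyclobutene that keeps both hydroxyl groups on C4 and the amino group on C1.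

Where do the geometries come from? The saddle point and the minima on both sides of it were optimised at B3LYP-D3(BJ)/def2-SVP in the gas phase. Each of the other two levels is a single point on those structures.

How are the energies to be read? A word on convention comes ahead of any value: what follows is electronic energy at B3LYP-D3(BJ)/def2-SVP in the gas phase wherever nothing else is named, with each barrier counted from the minimum at the reactant end of the path.

How high is the barrier for closing the ring, and what does each level make of it? For this closure, with the saddle point and the minima on both sides kept as optimised at B3LYP-D3(BJ)/def2-SVP, the barrier in electronic energy above the minimum at the reactant end of the path in the gas phase comes to 53.2 kcal/mol at B3LYP-D3(BJ)/def2-SVP, 54.8 kcal/mol at M06-2X/def2-TZVP and 52.9 kcal/mol at ωB97M-V/def2-TZVP.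

What does the step cost or return between its end points? At the geometry's own level the calculation finds a reaction energy in electronic energy between the minima at the two ends of the path at B3LYP-D3(BJ)/def2-SVP in the gas phase that comes to 14.0 kcal/mol. The next level in turn has a reaction energy in electronic energy between the minima at the two ends of the path at M06-2X/def2-TZVP//B3LYP-D3(BJ)/def2-SVP in the gas phase that comes to 9.4 kcal/mol. The third level yields a reaction energy in electronic energy between the minima at the two ends of the path at ωB97M-V/def2-TZVP//B3LYP-D3(BJ)/def2-SVP in the gas phase that comes to 6.8 kcal/mol.

How does each single-point barrier stand against the one at the geometry's own level? Taking the levels in the same order, set against B3LYP-D3(BJ)/def2-SVP, M06-2X/def2-TZVP//B3LYP-D3(BJ)/def2-SVP raises the barrier, counted from the minimum at the reactant end of the path, by 1.6 kcal/mol, both in electronic energy in the gas phase. For the remaining level, set against B3LYP-D3(BJ)/def2-SVP, ωB97M-V/def2-TZVP//B3LYP-D3(BJ)/def2-SVP moves the barrier, counted from the minimum at the reactant end of the path, by 0.3 kcal/mol, which counts as about the same, both in electronic energy in the gas phase.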